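How high is the barrier of the step `FC(F)(F)/C=[C:1](\[NH3+:3])[O-:7].[OH2:2]>>FC(F)(F)/C=[C:1](\[NH2:3])[OH:7].[OH2:2]`, and from where and at which level is it counted?

C1 carries the ammonium nitrogen N3 and the negatively charged oxygen O7. It is also doubly bonded to a carbon that bears one hydrogen and the trifluoromethyl group. The second molecule is a water, with O2 as its oxygen and H2 as one of its hydrogens. On the right of the arrow, N3 has two hydrogens and no formal charge, O7 carries the former H2, and the water holds H3 in place of H2. H3-N3 and O2-H2 break, while H3-O2 and O7-H2 form.

The step drawn here, read from left to right, is a proton transfer step of an addition of a nitrogen nucleophile to a heterocumulene (the proton moves in the zwitterion over one relay molecule).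

The forecaster thought the N-H bond of the ammonium quite acidic. It pictured the charge on O7 as spread over the double bond toward the trifluoromethyl group, and it judged O7 a moderately weak base. The forecaster reasoned that the water would work as a shuttle whose oxygen should never carry a full charge. The forecaster expected the cost to lie in bending the contacts into a cycle and in partly stretching two bonds. The forecaster concluded that the barrier above the separated molecules should be low. For the energy balance, the trifluoromethyl group was expected to stabilise the reactant and, to some degree, the neutral product as well. The forecaster reasoned that the surrounding medium should favour the charge-separated reactant over the neutral product. The forecaster still expected a moderately downhill reaction.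

The height of a barrier needs a convention before it means anything. Unless something else is named, an energy here is an electronic energy at ωB97M-V/def2-TZVP on geometries from B3LYP-D3(BJ)/ma-def2-SVP (with p functions on hydrogen) in a conductor-like polarizable continuum model of water, and a barrier is counted from the separated molecules; the geometries were optimised in that medium too. The saddle point of this step has a barrier in electronic energy above the separated molecules at ωB97M-V/def2-TZVP//B3LYP-D3(BJ)/ma-def2-SVP (with p functions on hydrogen) in a conductor-like polarizable continuum model of water that comes to 5.5 kcal/mol. For that climb, the blind forecast of 5.0 kcal/mol for the barrier in electronic energy above the separated molecules at ωB97M-V/def2-TZVP//B3LYP-D3(BJ)/ma-def2-SVP (with p functions on hydrogen) in a conductor-like polarizable continuum model of water came out 0.5 kcal/mol too low, which counts as a hit.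

The reactant end of the path offers a second zero, the complex of the two partners. The same saddle point has a barrier in electronic energy above the complex of the two partners at ωB97M-V/def2-TZVP//B3LYP-D3(BJ)/ma-def2-SVP (with p functions on hydrogen) in a conductor-like polarizable continuum model of water that comes to 11.7 kcal/mol. The two zeros can also be compared directly. Counted from the complex of the two partners the barrier in electronic energy at B3LYP-D3(BJ)/ma-def2-SVP (with p functions on hydrogen) in a conductor-like polarizable continuum model of water is 6.2 kcal/mol higher than counted from the separated molecules. The depth of the complex is no sharp number here: in a double-zeta basis close partners borrow each other's basis functions, and that lowers both the complex and the transition state by a few kcal/mol against the separated molecules.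

A further choice lies in the level of theory, with the geometries held fixed. The barrier in electronic energy above the separated molecules in a conductor-like polarizable continuum model of water, always with the saddle point and the minima on both sides as optimised at B3LYP-D3(BJ)/ma-def2-SVP (with p functions on hydrogen), comes to 5.0 kcal/mol at B3LYP-D3(BJ)/ma-def2-SVP (with p functions on hydrogen), 2.9 kcal/mol at PBE0-D3(BJ)/def2-TZVP, 7.1 kcal/mol at ωB97X-D/def2-TZVP and 5.5 kcal/mol at ωB97M-V/def2-TZVP.

What remains is where the step leads. The step has a reaction energy of -9.0 kcal/mol in electronic energy between the separate, relaxed molecules of the two sides at ωB97M-V/def2-TZVP//B3LYP-D3(BJ)/ma-def2-SVP (with p functions on hydrogen) in a conductor-like polarizable continuum model of water. The blind forecast of -7.0 kcal/mol for the reaction energy in electronic energy between the separate, relaxed molecules of the two sides at ωB97M-V/def2-TZVP//B3LYP-D3(BJ)/ma-def2-SVP (with p functions on hydrogen) in a conductor-like polarizable continuum model of water came out 2.0 kcal/mol too high, which counts as a hit. The path has a reaction energy of -8.6 kcal/mol in electronic energy between the minima at the two ends of the path at ωB97M-V/def2-TZVP//B3LYP-D3(BJ)/ma-def2-SVP (with p functions on hydrogen) in a conductor-like polarizable continuum model of water. The calculation also has a reaction energy of -7.5 kcal/mol in electronic energy between the minima at the two ends of the path at B3LYP-D3(BJ)/ma-def2-SVP (with p functions on hydrogen) in a conductor-like polarizable continuum model of water.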